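`CC[N:5]=[N+:1]=[N-:8].C/[CH:7]=[CH:3]/[N+](=O)[O-]>>CC[N:5]1[N:1]=[N:8][C@@H:7](C)[C@@H:3]1[N+](=O)[O-]`

`CC[N:5]=[N+:1]=[N-:8].CS(=O)(=O)/[CH:3]=[CH:7]/C>>CC[N:5]1[N:1]=[N:8][C@H:7](C)[C@H:3]1S(C)(=O)=O`

Each of the two reactions drawn here, read from left to right, is a 1,3-dipolar cycloaddition of an azide to an alkene.

One swap separates the two drawings: the nitro member carries a nitro group on C3, the methylsulfonyl member carries a methylsulfonyl group on that same carbon, and everything else is the same. The azide partner in both is ethyl azide, a chain of three nitrogens: N5 bears the ethyl group, N1 is the middle atom with the formal plus charge, and N8 is the end atom with the formal minus charge. The other partner is a trans alkene with its double bond between C3 and C7, and C7 bears a methyl group. The nitro group is attached to C3 through its nitrogen, the methylsulfonyl group through its sulfur.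

Bond changes, the same in both members: N5-C3 forms and N8-C7 forms. N5-N1 drops to a single bond, and so does C3-C7. No bond breaks as drawn. The changed group sits directly on a reacting atom, C3. Each product is a triazoline, a five-membered ring of N5, N1, N8, C7 and C3, with N1 and N8 joined by a double bond, ethyl on N5, methyl on C7 and the member's own group on C3.

The zero of both barriers is the separated molecules; two barriers that lie 1.0 kcal/mol or less apart count as too close to call; each structure is optimised at B3LYP-D3(BJ)/def2-SVP, and the harmonic frequencies are computed on it at the same level; all barriers here come from one level, B3LYP-D3(BJ)/def2-SVP, in the gas phase; the free energies are for 298.15 K, each molecule taken as an ideal gas at 1 atm; two freely moving molecules have become one body at the saddle point, which trades translation and rotation for vibration, and the free energy counts this trade where the electronic energy does not.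

In electronic energy, the nitro member has a barrier of 10.6 kcal/mol and the methylsulfonyl member one of 7.5 kcal/mol; the methylsulfonyl member's is the lower by 3.1 kcal/mol.

The barriers in free energy are 25.4 kcal/mol for the nitro member and 22.6 kcal/mol for the methylsulfonyl member: the methylsulfonyl member has the lower barrier, by 2.8 kcal/mol.

With the change of the kind of energy the nitro member's barrier moves by +14.8 kcal/mol and the methylsulfonyl member's by +15.1 kcal/mol; the methylsulfonyl member's barrier less the nitro member's makes a gap of -3.1 kcal/mol before the change and of -2.8 kcal/mol after, a move of 0.3 kcal/mol.

For the 490 pairs counted in this class, which 505 reactions make up, a single barrier moves by a median of 13.8 kcal/mol, the gap of a pair by a median of 0.5 kcal/mol, signs left aside; eight of ten gaps stay within 1.0 kcal/mol; where the gap is called in electronic energy, in 278 pairs, the order holds in free energy in 222, turns in none and is too close to call in 56; this pair is one of those counted.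

For a further pair of this class, take the gap in electronic energy as the estimate of the gap in free energy, usually to within 1.0 kcal/mol; a single barrier is another matter: its median move, 13.8 kcal/mol, is at least twice the gap's, 0.5 kcal/mol; these numbers are on the change of the kind of energy alone, not on how true the harmonic treatment is.

The gap of this pair moves by 0.3 kcal/mol, which lies within the 1.0 kcal/mol that covers eight cases of ten; and the order stands: the lower barrier is the methylsulfonyl member's in electronic energy and in free energy.

How often such an estimate holds was counted on some computed cases of the class; for further cases it may hold less often.

Outside that comparison, on the same geometries, the more reliable ωB97M-V/def2-TZVP gives electronic barriers of 17.4 kcal/mol for the nitro member and 16.8 kcal/mol for the methylsulfonyl member. By those values the two barriers are too close to rank. In free energy, by the same corrections as above, they become 32.2 kcal/mol for the nitro member and 31.9 kcal/mol for the methylsulfonyl member, so there the two barriers are too close to rank.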